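B: Take the step as drawn, `c1[n:3]cc(C2CCN(C(=O)CCC(F)(F)F)CC2)cc1F.[CH2:9]([Br:1])c1ccc(F)cc1>>c1cc([CH2:9][n+:3]2cc(F)cc(C3CCN(CC3)C(=O)CCC(F)(F)F)c2)ccc1F.[Br-:1]`: at its saddle point, how much bond does C9 share with N3, and how much with Br1?

A: The step is a halide displacement at carbon by a pyridine-type ring nitrogen. Begin with the atoms. N3 is the ring nitrogen of the substrate, uncharged, with no substituent of its own.

B: What stands next to it?

A: Each ring neighbour of N3 is a carbon bearing hydrogen. One atom on, one side bears fluorine and the other bears a saturated ring, whose nitrogen belongs to the amide group with the trifluoromethyl group on its chain.

B: And the other partner?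

A: In the fluorobenzyl bromide, C9 is a methylene carbon joined to Br1 and to a benzene ring, which carries fluorine para to C9. Comparing the two sides of the drawing, N3-C9 forms and C9-Br1 breaks. In the products N3 bears a positive charge and Br1 is a bromide anion.

B: Both bonds share C9. How do N3, C9 and Br1 line up at the saddle point?

A: The computed structure has an angle N3-C9-Br1 of 168° in the transition structure.

B: How long are the two bonds in that picture, and how long is C9-Br1 in the reactant?

A: The calculation places C9-Br1 at 1.96 Å at the reactant end. Beside that come lengths of 1.89 Å for N3-C9 and 2.61 Å for C9-Br1 at the transition state, and next comes N3-C9 at 1.49 Å at the product end of the path.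

B: Lengths of two different bonds are hard to compare. What about the bonding itself?

A: For this, Wiberg bond orders and charges are from GFN2-xTB. The computation returns a bond order of 0.41 for N3-C9 at the saddle and a bond order of 0.41 for C9-Br1.

B: Which partner gives up electrons, and which receives them?

A: The substrate has given up charge at the saddle point, and the fluorobenzyl bromide has taken up charge at the saddle point.

B: How high is the climb to that structure?

A: The source of both energies and geometries is OrbMol v2, which is a neural network potential. For the energy, gas-phase electronic energy is meant, counted from the isolated molecules, unless noted. This step has a barrier that comes to 22.4 kcal/mol. The path was followed from one initial conformer. The potential was trained to match ωB97M-V/def2-TZVPD.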